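Which bonds change when two groups trade places across a nitrogen-nitrogen bond? `C[N:7]([CH:8]=O)[NH:9][C:11](=O)O>>C[N:7]([C:11](=O)O)[NH:9][CH:8]=O`. Two bonds form and two break, and you can read every one of them off the labels. N7-C11 forms and N9-C8 forms; N9-C11 breaks and N7-C8 breaks.

Look at the starting molecule, `C[N:7]([CH:8]=O)[NH:9][C:11](=O)O`. Its backbone is a hydrazine: two nitrogen atoms, N7 and N9, joined by a single bond. N7 carries a methyl group and a formyl group, whose carbon is C8. N9 carries one hydrogen and a carboxyl group, whose carbon is C11; that end of the molecule is a carbamic acid. In the product, `C[N:7]([C:11](=O)O)[NH:9][CH:8]=O`, the methyl group is still on N7 and the hydrogen is still on N9, but the two carbonyl carbons have exchanged their nitrogens. C11 with its hydroxyl group now sits on N7, and C8 with its hydrogen and its oxygen now sits on N9. The nitrogen-nitrogen bond is drawn single on both sides of the arrow. N7, C8, N9 and C11 are the reacting atoms, and at the saddle point they form a ring of four atoms. Every carbon-oxygen bond and every bond to hydrogen is drawn the same at the start and at the end. What is new at the end is a formamide on the nitrogen with the hydrogen, and a carbamic acid on the nitrogen with the methyl group.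

Next drawing: `Cc1c[nH:4][c:10](C)[cH:3]1>>CC1=[C-:3][C@H:10](C)[NH:4][CH+]1`. One bond forms and one breaks: C10-H3 forms and C3-H3 breaks. The starting molecule, `Cc1c[nH:4][c:10](C)[cH:3]1`, is a pyrrole: a ring of five atoms, four carbons and one nitrogen. The nitrogen is N4, and it carries a hydrogen. Two of the ring carbons carry methyl groups. One of them is C10, the neighbour of N4. C3 is the ring carbon between C10 and the other methyl-bearing carbon, and it carries H3. The fifth ring atom is a carbon with one hydrogen, joined to N4 on its other side. H3 moves from C3 to its neighbour C10, and three of the four named atoms form a ring at the saddle point. In the product, `CC1=[C-:3][C@H:10](C)[NH:4][CH+]1`, C10 holds four single bonds: to its methyl group, to the former H3, to N4 and to C3. C3 is drawn with a negative charge and has a double bond to the other methyl-bearing carbon beside it. The hydrogen-bearing ring carbon next to N4 is drawn with a positive charge. New at the end, then, are a ring carbon with four single bonds and a pair of formal charges.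

Where are the two alike, going by the drawings? In each a nitrogen carries a hydrogen that stays where it is, and each has methyl groups that take no part. In each, whatever moves goes to the atom next door: the formyl and carboxyl groups cross one nitrogen-nitrogen bond, and the hydrogen crosses one carbon-carbon bond of the ring. Now the differences, and you will find several. The first reaction runs in an open chain with three oxygen atoms; the second runs in a ring that holds no oxygen at all. In the first reaction two groups trade places, and all four changing bonds join carbon to nitrogen; in the second a single atom moves, and the bond that forms and the bond that breaks both join carbon to hydrogen. The product of the first reaction is drawn without formal charges and has the same kinds of groups as its starting molecule, merely on exchanged nitrogens; the product of the second is drawn with two charges and with a ring carbon of a kind the pyrrole did not have.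

Go through the changing bonds atom by atom: in the second reaction a hydrogen is among the atoms whose bonds form or break, in the first reaction none is; both start from one molecule and end as one.

Each barrier is counted from the minimum at the reactant end of the path; all stand at ωB97M-V/def2-TZVP on geometries from B3LYP-D3(BJ)/def2-SVP in the gas phase. A frequency calculation at B3LYP-D3(BJ)/def2-SVP gives the zero-point and thermal terms; the temperature is 298.15 K. The barrier of the first reaction, kind by kind, in kcal/mol: 71.2 (electronic energy), 69.0 (with zero-point energy), 68.7 (enthalpy), 69.8 (free energy, harmonic, 1 atm), 69.6 (free energy, low modes after Grimme, 1 M). For the second reaction, in kcal/mol: 72.1 in electronic energy, 69.1 with zero-point energy, 68.9 as an enthalpy, 69.3 as a free energy (harmonic, 1 atm), 69.3 as a free energy (low modes after Grimme, 1 M). A move of the standard state from 1 atm to 1 M changes neither free-energy barrier: one species goes in and one saddle point comes out in each reaction. What is left of the last step once the standard state is set aside, -0.2 in the first reaction and 0.0 kcal/mol in the second, is the low modes' treatment after Grimme.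

Take the group swap on the hydrazine and the hydrogen shift on the pyrrole in turn: with zero-point energy the second reaction's barrier changes by -3.0 and the first reaction's by -2.2 kcal/mol: the lower step, by 0.8 kcal/mol, is the second reaction's. Count the bonds to hydrogen off the drawings, three on each methyl group, one on each nitrogen that bears a hydrogen, the formyl and the hydroxyl hydrogen in the hydrazine, two ring hydrogens in the pyrrole: the first reaction has six modes above 2,500 cm-1 in the reactant and six at the saddle point; the second has nine and eight; in both the first count equals the number of bonds to hydrogen atoms; in the second reaction one bond to hydrogen breaks, C3-H3, and one such mode is missing at the saddle point; in the first reaction none breaks and none is missing. Keep your eye on C3-H3, which breaks in the pyrrole: of the two zero-point steps the modes above 2,500 cm-1 give +0.2 in the first reaction and -4.6 kcal/mol in the second, 4.8 kcal/mol apart, the lower in the second reaction; all other modes together give -2.4 in the first and +1.6 kcal/mol in the second. Put the group swap beside the hydrogen shift: as in 79 of 100 pairs of this kind, the reaction with a hydrogen among the atoms whose bonds form or break has the lower zero-point step. The modes above 2,500 cm-1 are the stretches of the bonds to hydrogen; in the second reaction the hydrogen whose bond breaks has no such stretch at the saddle point, and that stretch's zero-point energy comes off the barrier. Back to the swap of formyl and carboxyl groups across the hydrazine, with its ring of four reacting atoms: the first reaction's zero-point step, -2.2 kcal/mol, lies between the first and the last tenth of the 2,894 reactions from one molecule with no hydrogen among the atoms whose bonds form or break, whose changing bonds close a ring of four: median -1.9, first and last tenth -3.3 and -0.8 kcal/mol. For the pyrrole, where H3 goes from C3 to C10, the calculation finds that among the 830 reactions from one molecule, where a hydrogen goes from carbon to carbon, the zero-point step has a median of -3.7 and its first and last tenth at -5.2 and -2.7 kcal/mol: the second reaction's, -3.0 kcal/mol, lies between these two tenths. Hydrazine and pyrrole once again side by side: in electronic energy and in free energy (low modes after Grimme, 1 M) alike the two barriers lie within 1.0 kcal/mol of each other.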